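`COC(=O)[c:9]1o[cH:2][cH:6][cH:1]1.c1coc(C[CH:7]=[O:8])n1`

Two bonds have to be made, C9-C7 and C2-O8, in this step: `COC(=O)[c:9]1o[cH:2][cH:6][cH:1]1.c1coc(C[CH:7]=[O:8])n1>>COC(=O)[C@:9]12O[C@H:2]([CH:6]=[CH:1]1)[O:8][C@@H:7]2Cc1ncco1`. C9 is the ring carbon of the furan that bears the ester group, and C2 is the carbon on the other side of the ring oxygen. C7 is the aldehyde carbon, O8 is its oxygen, and the methylene group on C7 links it to the oxazole ring.

Reading across the arrow, the drawing asks for further changes in the atoms between the new bonds. C9-C1 and C6-C2 each drop to a single bond. C1-C6 rises to a double bond. C7-O8 drops to a single bond. C9 ends with four neighbours: the ester carbon, the ring oxygen, C1 and C7. C2 carries both the ring oxygen and O8. In the product, C9, C1, C6, C2, O8 and C7 make up a six-membered ring, and the former furan oxygen bridges C9 and C2.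

As drawn, from left to right, this step is a hetero-Diels-Alder reaction of a diene with a heterodienophile.

The saddle point of this step and the minima on both sides were optimised at B3LYP-D3(BJ)/def2-SVP in the gas phase. At that saddle point the reacting atoms form a ring of six atoms, and the transition state is endo. Every other level discussed here is a single-point calculation on those geometries, with no new optimisation.

Three questions stay open. How far does each level lie from the geometry's own level for this barrier? How high does the barrier stand at each of them? What sign does the reaction energy take, level by level?

Unless something else is named, barriers are counted from the separated molecules and given in electronic energy, in the gas phase, at B3LYP-D3(BJ)/def2-SVP.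

Begin with the same functional on another basis set: going from B3LYP-D3(BJ)/def2-SVP to B3LYP-D3(BJ)/def2-TZVP//B3LYP-D3(BJ)/def2-SVP, in electronic energy in the gas phase, raises the barrier, counted from the separated molecules, by 5.1 kcal/mol. A change of functional comes next, on two basis sets in turn. With the first of them, going from B3LYP-D3(BJ)/def2-SVP to M06-2X/6-31G(d)//B3LYP-D3(BJ)/def2-SVP, in electronic energy in the gas phase, lowers the barrier, counted from the separated molecules, by 2.2 kcal/mol. With the second, going from B3LYP-D3(BJ)/def2-SVP to M06-2X/def2-TZVP//B3LYP-D3(BJ)/def2-SVP, in electronic energy in the gas phase, raises the barrier, counted from the separated molecules, by 2.2 kcal/mol. For the last level, which keeps the basis set of the geometry, going from B3LYP-D3(BJ)/def2-SVP to ωB97X-D/def2-SVP//B3LYP-D3(BJ)/def2-SVP, in electronic energy in the gas phase, moves the barrier, counted from the separated molecules, by 0.6 kcal/mol: the two values count as about the same.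

The barriers themselves come in the same order of levels. On the geometries optimised at B3LYP-D3(BJ)/def2-SVP, the saddle point's and those of the minima on both sides, the barrier in electronic energy above the separated molecules in the gas phase comes to 20.7 kcal/mol at B3LYP-D3(BJ)/def2-SVP, 25.8 kcal/mol at B3LYP-D3(BJ)/def2-TZVP, 18.5 kcal/mol at M06-2X/6-31G(d), 22.9 kcal/mol at M06-2X/def2-TZVP and 21.3 kcal/mol at ωB97X-D/def2-SVP.

Now the reaction energies, again in that order. At the level of the geometry, the calculation has a reaction energy that comes to 6.1 kcal/mol in electronic energy between the separate, relaxed molecules of the two sides at B3LYP-D3(BJ)/def2-SVP in the gas phase. The same functional on the other basis set brings a reaction energy that comes to 11.9 kcal/mol in electronic energy between the separate, relaxed molecules of the two sides at B3LYP-D3(BJ)/def2-TZVP//B3LYP-D3(BJ)/def2-SVP in the gas phase. The next level gives a reaction energy that comes to -1.7 kcal/mol in electronic energy between the separate, relaxed molecules of the two sides at M06-2X/6-31G(d)//B3LYP-D3(BJ)/def2-SVP in the gas phase, and the one behind it gives a reaction energy that comes to 3.5 kcal/mol in electronic energy between the separate, relaxed molecules of the two sides at M06-2X/def2-TZVP//B3LYP-D3(BJ)/def2-SVP in the gas phase. The last level gives a reaction energy that comes to 1.6 kcal/mol in electronic energy between the separate, relaxed molecules of the two sides at ωB97X-D/def2-SVP//B3LYP-D3(BJ)/def2-SVP in the gas phase.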